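Which bonds have to be made and broken, and between which named atoms, can be read from the reaction as drawn: `Clc1cc[n:2]cc1.FC(F)(F)[C:6](=[O:8])[O:7][OH:5]>>Clc1cc[n+:2]([O-:5])cc1.FC(F)(F)[C:6]([OH:8])=[O:7]`. The step drawn here, read from left to right, is an oxidation of a pyridine at nitrogen to its N-oxide by a peracid. Two bonds form, N2-O5 and H5-O8, and two break, O5-H5 and O5-O7. The pyridine `Clc1cc[n:2]cc1` is a six-membered ring with one ring nitrogen, N2, and a chlorine on the ring carbon opposite N2. In this molecule N2 carries no hydrogen, no oxygen and no formal charge. The peracid `FC(F)(F)[C:6](=[O:8])[O:7][OH:5]` has a carbonyl carbon, C6, which bears the trifluoromethyl group, a double bond to O8 and a single bond to O7. O7 is joined to O5, and O5 bears the hydrogen H5, so the molecule ends in a chain of two oxygens capped by hydrogen. O5 is the oxygen that passes to N2, and its hydrogen H5 passes to O8, the carbonyl oxygen of the same molecule. C6-O8 drops to a single bond and O7-C6 rises to a double bond. New in `[O-:5][n+:2]1ccc(Cl)cc1` is the N2-O5 bond, with a positive formal charge on N2 and a negative formal charge on O5. New in `[O:7]=[C:6]([OH:8])C(F)(F)F` is the H5-O8 bond: O8 is now a hydroxyl oxygen on C6, and O7 is the carbonyl oxygen. On geometries from B3LYP-D3(BJ)/def2-SVP throughout: electronic energies in the gas phase, with barriers from the separated molecules. This step's barrier reads 5.2 kcal/mol at B3LYP-D3(BJ)/def2-SVP and 6.2 kcal/mol at B3LYP-D3(BJ)/def2-TZVP, a move by +1.0 kcal/mol. That move has a median of +1.5 kcal/mol in its class (58 steps computed alike) and runs from +1.1 kcal/mol to +3.0 kcal/mol in eight of ten: this step lies under the lower end of that span. Take the barrier at B3LYP-D3(BJ)/def2-SVP of a next step computed alike and add the median of its class; the barrier at B3LYP-D3(BJ)/def2-TZVP should lie within 1.5 kcal/mol of that: for eight of ten or more of the counted steps the allowance was enough. Before anything is added, this step's two barriers stand 1.0 kcal/mol apart; after the median is added the sum, 6.7 kcal/mol, stands 0.5 kcal/mol away, within the allowance; that allowance is the span's longer side from the median: a step can lie beyond the end nearer the median and within the allowance. This step is one of the 58 steps counted.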